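Exam question: trace the reaction of this azide with this alkene along its path, from the reactant end to the product end.

The ring of atoms in which the bonds change holds five atoms, and they carry their labels in the reaction as drawn: `COC[N:2]=[N+:8]=[N-:5].C/[CH:7]=[CH:4]/CO>>COC[N:2]1[N:8]=[N:5][C@@H:7](C)[C@@H:4]1CO`. They are N2, N8 and N5 of the azide chain and C7 and C4 of the alkene. As drawn, from left to right, this step is a 1,3-dipolar cycloaddition of an azide to an alkene.

In the azide, N2 and N5 are the two ends of the chain and N8 stands between them. N2 carries the methoxymethyl group. N8 bears the formal positive charge and N5 the formal negative charge. In the alkene, C7 carries the methyl group and C4 carries the hydroxymethyl group, and each of these two carbons carries one hydrogen. Two bonds form: N2-C4 joins the substituted nitrogen to the carbon with the hydroxymethyl group, and N5-C7 joins the terminal nitrogen to the carbon with the methyl group. C4-C7 drops to a single bond. N2-N8 drops to a single bond. Read round the drawn product, the ring runs N2, N8, N5, C7, C4 and back to N2. That product carries no formal charges, and C7 and C4 are its two new stereocentres. The bonds of the methoxymethyl, methyl and hydroxymethyl groups stay as drawn on both sides of the reaction.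

For the path itself, what follows is electronic energy at B3LYP-D3(BJ)/def2-SVP in the gas phase, with each barrier counted from the complex of the two partners, wherever nothing else is named. Charges are IAO charges and bond orders are Wiberg bond orders in the IAO basis. The pairs of atoms to watch along the path are N2 with C4 and N5 with C7. Once 3% of the stretch of the path in which the bonds change lies behind, the electronic energy at B3LYP-D3(BJ)/def2-SVP in the gas phase has come to 10.4 kcal/mol above the complex of the two partners; N2-C4 measures 2.56 Å (bond order 0.06), N5-C7 measures 2.61 Å (0.06).

Where does the transition state lie? The transition state lies at 40% of the stretch of the path in which the bonds change. How high does the path climb at that point? The calculation gives a barrier of 17.2 kcal/mol at B3LYP-D3(BJ)/def2-SVP in the gas phase, in electronic energy, above the complex of the two partners. Beside it stands a barrier of 22.3 kcal/mol at ωB97M-V/def2-TZVP//B3LYP-D3(BJ)/def2-SVP in the gas phase, in electronic energy, above the complex of the two partners. How far have the bond changes come at the transition state? Judged by how far the bond changes have come at the transition state, 31% on average (under 40% early, over 60% late), the transition state is early; the per cent of the stretch says where it lies on the way, which is another measure. The path runs in one stage.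

Beyond the transition state, the atoms to look at are again N2, C4, N5 and C7. Once 76% of the stretch of the path in which the bonds change lies behind, the electronic energy at B3LYP-D3(BJ)/def2-SVP in the gas phase has come to 2.2 kcal/mol above the complex of the two partners; N2-C4 measures 1.88 Å (bond order 0.68), N5-C7 measures 1.75 Å (0.78). At 76% of that stretch the path is not yet at its end: the energy there lies 30.3 kcal/mol above the minimum at the product end of the path. The step has a -28.1 kcal/mol reaction energy at B3LYP-D3(BJ)/def2-SVP in the gas phase, in electronic energy, between the minima at the two ends of the path.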